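Start with the groups at the reacting atoms. The nitrile sulfide `FC(F)(F)[C:5]#[N+:1][S-:4]` has a trifluoromethyl group on its carbon C5, with the formal plus charge on N1 and the formal minus charge on the end sulfur S4. The imine `C/[CH:9]=[N:6]/c1ccc(Cl)cc1` has a methyl group on C9 and a para-chlorophenyl ring on N6, and these two groups are drawn on opposite sides of the double bond. The product is `C[C@H:9]1[C:5](C(F)(F)F)=[N:1][S:4][N:6]1c1ccc(Cl)cc1`. The step drawn here, read from left to right, is a 1,3-dipolar cycloaddition of a nitrile sulfide to an imine. This way round is one of two ways in which these two partners could add; calculation alone does not settle which way such partners take in an experiment.

Every atom of both molecules ends up in the one product. Two bonds form. C5-C9 forms between the nitrile sulfide's carbon and the imine carbon, and S4-N6 forms between the sulfur and the imine nitrogen. C5-N1 is drawn triple in the nitrile sulfide and double in the product. C9-N6 drops to a single bond. The formal charges on N1 and S4 are gone, and the product is drawn neutral. The product holds one new five-membered ring of two carbons, two nitrogens and one sulfur. The trifluoromethyl group on C5 and the methyl group on C9 now stand on neighbouring ring atoms, and the para-chlorophenyl ring on N6 now stands next to the sulfur. C9 is a stereocentre in the product, drawn as one mirror form.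

Both reaction energies are taken between the separate, relaxed molecules of the two sides, the reactant side's energy being taken off the product side's; in this class two molecules become one; energies, geometries and harmonic frequencies alike come from B3LYP-D3(BJ)/def2-SVP, gas phase. A correction of +3.6 kcal/mol leads from this step's reaction energy of -35.4 kcal/mol in electronic energy to -31.8 kcal/mol with zero-point energy. Zero-point energy is what vibrations hold even at absolute zero; where two molecules join, part of their translation and rotation turns into new vibrations, which add to the product side's zero-point energy. Across all classes, over 22,029 computed steps in which two molecules become one (none larger than 28 non-hydrogen atoms), the median of the corrections is +4.5 kcal/mol and four in five fall between +3.4 kcal/mol and +5.6 kcal/mol; a step of an unknown class can go by this: add 4.5 kcal/mol to its electronic reaction energy, give or take 1.1 kcal/mol. That margin comes from the classes counted, most of them cycloadditions, and holds less often outside them. For the 69 steps counted in this class alone the correction has a median of +3.9 kcal/mol and spans +3.4 kcal/mol to +4.7 kcal/mol in four cases of five; this step lies inside that range. With the class known, add 3.9 kcal/mol to a further step's electronic reaction energy to get the one with zero-point energy, with a margin of 0.8 kcal/mol, that range's farthest reach from its median; it is the correction's spread that the margin measures: how accurate the reaction energy is at this level is another matter. On this step the coarser rule gives -30.9 kcal/mol against -31.8 kcal/mol computed: 0.9 kcal/mol apart, inside the coarser rule's margin of 1.1 kcal/mol. By the class's rule the estimate is -35.4 kcal/mol plus 3.9 kcal/mol, or -31.5 kcal/mol: a gap of 0.3 kcal/mol to the computed -31.8 kcal/mol, inside that rule's margin of 0.8 kcal/mol; the nearer estimate is the class's. With the geometries unchanged, a better level, ωB97M-V/def2-TZVP, gives this step an electronic reaction energy of -45.0 kcal/mol.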